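`FC(F)(F)c1ccc([N:5]=[N+:8]=[N-:7])cc1.N#C[C:3]#[CH:9]`

Two bonds have to be made here: N5-C3 forms and N7-C9 forms. Nothing is marked as breaking. The partners are the aryl azide `FC(F)(F)c1ccc([N:5]=[N+:8]=[N-:7])cc1` and the cyano-substituted alkyne `N#C[C:3]#[CH:9]`. N5 is the azide nitrogen attached to the benzene ring, which carries a trifluoromethyl group at the opposite position. N8 is the central nitrogen and N7 the terminal one. On the alkyne, C3 bears the cyano group and C9 bears the hydrogen. Joining N5 to C3 and N7 to C9 closes a ring of five atoms, the triazole `N#C[c:3]1[n:5](-c2ccc(C(F)(F)F)cc2)[n:8][n:7][cH:9]1`, with the cyano group on the carbon next to the aryl-bearing nitrogen. Along the way C3-C9 drops to a ring bond of the triazole as drawn, in place of the triple bond of the alkyne.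

The saddle point for this ring closure, and the minima on either side of it, were optimised at B3LYP-D3(BJ)/def2-SVP in the gas phase. The other levels are single points on those same structures. A chemist who picks up a barrier from a paper gets it at some level. How high is the climb for this step, and by how much does the number differ when the level is changed? What does the change of basis set do, and what the change to the other functional?

A word on conventions comes ahead of any energy: energies are given in electronic energy at B3LYP-D3(BJ)/def2-SVP in the gas phase, unless something else is named, and a barrier is counted from the complex of the two partners.

The shifts come ahead of the barriers. Keeping the functional and changing the basis set, going from B3LYP-D3(BJ)/def2-SVP to B3LYP-D3(BJ)/def2-TZVP//B3LYP-D3(BJ)/def2-SVP, in electronic energy in the gas phase, raises the barrier, counted from the complex of the two partners, by 1.9 kcal/mol. Keeping the basis set and changing the functional, going from B3LYP-D3(BJ)/def2-SVP to PBE0-D3(BJ)/def2-SVP//B3LYP-D3(BJ)/def2-SVP, in electronic energy in the gas phase, moves the barrier, counted from the complex of the two partners, by 0.8 kcal/mol, which counts as about the same.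

Now the barriers themselves, in that order of levels. For the approach of azide and alkyne, on the geometries optimised at B3LYP-D3(BJ)/def2-SVP, the saddle point's and those of the minima on both sides, the barrier in electronic energy above the complex of the two partners in the gas phase comes to 17.6 kcal/mol at B3LYP-D3(BJ)/def2-SVP, 19.6 kcal/mol at B3LYP-D3(BJ)/def2-TZVP and 16.8 kcal/mol at PBE0-D3(BJ)/def2-SVP.

What about the energy of the whole step, from complex to triazole? The geometry's own level yields a reaction energy in electronic energy between the minima at the two ends of the path at B3LYP-D3(BJ)/def2-SVP in the gas phase that comes to -62.7 kcal/mol. The single points with the other basis set return a reaction energy in electronic energy between the minima at the two ends of the path at B3LYP-D3(BJ)/def2-TZVP//B3LYP-D3(BJ)/def2-SVP in the gas phase that comes to -57.4 kcal/mol. With the other functional the calculation finds a reaction energy in electronic energy between the minima at the two ends of the path at PBE0-D3(BJ)/def2-SVP//B3LYP-D3(BJ)/def2-SVP in the gas phase that comes to -72.4 kcal/mol.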